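The bonds to be made can be read from the drawn reaction `C/[CH:7]=[N+:4](/C)[O-:3].C[C:1](C)=[CH2:6]>>C[C@@H:7]1[N:4](C)[O:3][CH2:6][C:1]1(C)C`: C7-C1 and O3-C6 form. C7-N4 drops to a single bond, and C1-C6 drops to a single bond. C7 carries a hydrogen and a methyl group, and N4 carries a methyl group and O3. O3 bears the formal negative charge and N4 the formal positive one; the product shows neither charge. On the other partner, C1 carries two methyl groups and C6 is the methylene end. Each new bond joins an end of the unit O3, N4, C7 to an end of the C1-C6 double bond, so the drawn product has a ring of five members: N4, O3, C6, C1 and C7.

The step drawn here, read from left to right, is a 1,3-dipolar cycloaddition of a nitrone to an alkene.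

The saddle point and the minima on both sides were optimised at B3LYP-D3(BJ)/def2-SVP, and at the saddle point the reacting atoms form a ring of five atoms. How high is the barrier at that level? How far does the figure differ when other levels are applied as single points to those same optimised structures, and what reaction energy does each of them give?

The level is B3LYP-D3(BJ)/def2-SVP in the gas phase, the energies are given in electronic energy and a barrier is counted from the separated molecules, unless something else is named. The calculation finds a barrier of 16.2 kcal/mol in electronic energy above the separated molecules at B3LYP-D3(BJ)/def2-SVP in the gas phase. For the step from one side to the other, the structures yield a reaction energy that comes to -23.1 kcal/mol in electronic energy between the separate, relaxed molecules of the two sides at B3LYP-D3(BJ)/def2-SVP in the gas phase.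

What does a change of basis set alone do to these figures? Staying with one functional, the calculation on those geometries yields a barrier of 16.1 kcal/mol in electronic energy above the separated molecules at B3LYP-D3(BJ)/6-31G(d)//B3LYP-D3(BJ)/def2-SVP in the gas phase. Across the step it delivers a reaction energy that comes to -24.3 kcal/mol in electronic energy between the separate, relaxed molecules of the two sides at B3LYP-D3(BJ)/6-31G(d)//B3LYP-D3(BJ)/def2-SVP in the gas phase. From B3LYP-D3(BJ)/def2-SVP to B3LYP-D3(BJ)/6-31G(d)//B3LYP-D3(BJ)/def2-SVP the barrier, counted from the separated molecules, moves by 0.1 kcal/mol: the two values count as about the same; both barriers are in electronic energy in the gas phase.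

What happens with a different functional? The next functional comes with two basis sets, and the first of them provides a barrier of 20.7 kcal/mol in electronic energy above the separated molecules at M06-2X/6-311+G(d,p)//B3LYP-D3(BJ)/def2-SVP in the gas phase. The two sides of the step then stand apart by a reaction energy that comes to -28.0 kcal/mol in electronic energy between the separate, relaxed molecules of the two sides at M06-2X/6-311+G(d,p)//B3LYP-D3(BJ)/def2-SVP in the gas phase. From B3LYP-D3(BJ)/def2-SVP to M06-2X/6-311+G(d,p)//B3LYP-D3(BJ)/def2-SVP the barrier, counted from the separated molecules, rises by 4.5 kcal/mol; both barriers are in electronic energy in the gas phase. With the second basis set, the same structures give a barrier of 22.9 kcal/mol in electronic energy above the separated molecules at M06-2X/def2-TZVP//B3LYP-D3(BJ)/def2-SVP in the gas phase. The energy balance of the step reads as a reaction energy that comes to -25.5 kcal/mol in electronic energy between the separate, relaxed molecules of the two sides at M06-2X/def2-TZVP//B3LYP-D3(BJ)/def2-SVP in the gas phase. From B3LYP-D3(BJ)/def2-SVP to M06-2X/def2-TZVP//B3LYP-D3(BJ)/def2-SVP the barrier, counted from the separated molecules, rises by 6.7 kcal/mol; both barriers are in electronic energy in the gas phase.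

One functional remains, again with two basis sets. The basis set of the optimisation comes up here once more, and on those geometries the calculation returns a barrier of 18.5 kcal/mol in electronic energy above the separated molecules at ωB97X-D/def2-SVP//B3LYP-D3(BJ)/def2-SVP in the gas phase. Its balance for the step is a reaction energy that comes to -30.0 kcal/mol in electronic energy between the separate, relaxed molecules of the two sides at ωB97X-D/def2-SVP//B3LYP-D3(BJ)/def2-SVP in the gas phase. From B3LYP-D3(BJ)/def2-SVP to ωB97X-D/def2-SVP//B3LYP-D3(BJ)/def2-SVP the barrier, counted from the separated molecules, rises by 2.3 kcal/mol; both barriers are in electronic energy in the gas phase. The last single point supplies a barrier of 21.9 kcal/mol in electronic energy above the separated molecules at ωB97X-D/6-311+G(d,p)//B3LYP-D3(BJ)/def2-SVP in the gas phase. Beside it stands a reaction energy that comes to -25.1 kcal/mol in electronic energy between the separate, relaxed molecules of the two sides at ωB97X-D/6-311+G(d,p)//B3LYP-D3(BJ)/def2-SVP in the gas phase. From B3LYP-D3(BJ)/def2-SVP to ωB97X-D/6-311+G(d,p)//B3LYP-D3(BJ)/def2-SVP the barrier, counted from the separated molecules, rises by 5.7 kcal/mol; both barriers are in electronic energy in the gas phase.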